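Question: in `CC(C)(C)[C:2]([O:7][CH2:3][C:4]#[CH:1])=[CH2:5]>>CC(C)(C)[C:2](=[O:7])[CH2:5][CH:1]=[C:4]=[CH2:3]`, with C5-C1 to be made and O7-C3 to be broken, what is the barrier of this step in each of two kinds of calculation, where does the step stand among its like, and what is to be allowed for on a next step of its class?

The step drawn here, read from left to right, is a propargyl Claisen-type [3,3]-sigmatropic rearrangement to an allene.

The bond to be made is C5-C1, between two carbons that share no bond in the reactant, and the bond to be broken is O7-C3. The reactant, `[CH:1]#[C:4][CH2:3][O:7][C:2](=[CH2:5])C(C)(C)C`, is an enol ether with two arms on O7. In one arm, C2 bears O7 and a tert-butyl group and is doubly bonded to C5, a methylene end with two hydrogens. In the other arm, C3 is a methylene carbon joined to O7 and to C4, and C4 is triply bonded to C1, which carries one hydrogen. C5 and C1 are the two ends of the chain C5, C2, O7, C3, C4, C1. Four bonds of this chain change their order in the same step. C2-O7 rises to a double bond, and C5-C2 drops to a single bond. C3-C4 rises to a double bond, and C4-C1 drops from triple to double. At the saddle point the reacting atoms form a ring of six atoms. In the product, `[CH2:3]=[C:4]=[CH:1][CH2:5][C:2](=[O:7])C(C)(C)C`, C2 is a ketone carbon bearing the tert-butyl group and C5, C5 is a methylene carbon between C2 and C1, and C1, C4 and C3 make up an allene with one hydrogen on C1 and two on C3.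

Gas phase, electronic energies, barriers from the reactant at its lowest located minimum; the geometries come from B3LYP-D3(BJ)/def2-SVP.

The barrier of this step: 29.1 kcal/mol at B3LYP/def2-SVP; 26.6 kcal/mol at B3LYP-D3(BJ)/def2-SVP; the move, -2.5 kcal/mol.

In its class, 112 steps computed alike, the same change comes to -2.3 kcal/mol in the median and to between -3.9 kcal/mol and -1.1 kcal/mol in eight of ten: this step lies inside that span.

The barrier at B3LYP/def2-SVP with the class's median added came within 1.6 kcal/mol of the barrier at B3LYP-D3(BJ)/def2-SVP in eight of ten or more of these steps: allow for as much on a next step of the class.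

This step's own sum, 26.8 kcal/mol, misses its barrier at B3LYP-D3(BJ)/def2-SVP by 0.2 kcal/mol: within the allowance; without the median added the miss is 2.5 kcal/mol; this step is one of the 112 steps counted.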